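At the reactant end of the path stand two molecules, the azide `CCN=[N+]=[N-]` and the alkyne `C#Cc1ccccc1F`. With labels on the reacting atoms, the step is drawn as `CC[N:3]=[N+:5]=[N-:4].Fc1ccccc1[C:8]#[CH:6]>>CC[n:3]1[n:5][n:4][cH:6][c:8]1-c1ccccc1F`. The step drawn here, read from left to right, is a 1,3-dipolar cycloaddition of an azide to an alkyne. In the azide, the ethyl group is bonded to N3, the central atom N5 carries the formal positive charge, and the terminal atom N4 carries the formal negative charge. In the alkyne, C8 and C6 are joined by a triple bond; C8 carries a benzene ring with fluorine on the neighbouring ring carbon, and the terminal carbon C6 carries a hydrogen. Two bonds form, N3-C8 and N4-C6, and each joins one end of the three-nitrogen chain to one carbon of the alkyne. The product `CC[n:3]1[n:5][n:4][cH:6][c:8]1-c1ccccc1F` holds a ring of five atoms: N3, N5, N4, C6 and C8. N3 still bears the ethyl group and C8 still bears the fluorinated benzene ring, so these two groups stand on neighbouring atoms of the new ring. The bonds N3-N5, N5-N4 and C8-C6 stand on both sides of the arrow, and in the product they are bonds of the ring.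

What the drawing leaves open is the energy along the path and the state of the forming bonds on the way. Unless the sentence names something else, read every energy as electronic energy at B3LYP-D3(BJ)/def2-SVP in the gas phase and every barrier as measured from the complex of the two partners. Throughout, the bond orders are of Wiberg's kind, in the IAO basis. On the climb, the distances to watch are N3-C8 and N4-C6. The point at 25% of the stretch of the path in which the bonds change has an electronic energy at B3LYP-D3(BJ)/def2-SVP in the gas phase of 18.6 kcal/mol above the complex of the two partners, with 2.27 Å for N3-C8 (bond order 0.21), 2.16 Å for N4-C6 (0.28). Where does the transition state lie? The transition state lies at 29% of the stretch of the path in which the bonds change. How high does the energy stand at this saddle point? The calculation gives a barrier of 18.8 kcal/mol at B3LYP-D3(BJ)/def2-SVP in the gas phase, in electronic energy, above the complex of the two partners. Beside it stands a barrier of 23.1 kcal/mol at ωB97M-V/def2-TZVP//B3LYP-D3(BJ)/def2-SVP in the gas phase, in electronic energy, above the complex of the two partners. How far have the two forming bonds come at the transition state? At the transition state the two forming bonds stand, on average, at 22% of their change in bond order; under 40% counts as early and over 60% as late, so it is early; the per cent of the stretch measures something else, the place on the way. The path runs in one stage.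

Then N3-C8 and N4-C6 come into view once more. The point at 97% of the stretch of the path in which the bonds change has an electronic energy at B3LYP-D3(BJ)/def2-SVP in the gas phase of 54.3 kcal/mol below the complex of the two partners, with 1.47 Å for N3-C8 (bond order 1.14), 1.39 Å for N4-C6 (1.29). From the point at 97% of that stretch the energy has 13.9 kcal/mol yet to fall to the minimum at the product end of the path. For the step as drawn, the calculation finds a reaction energy of -68.2 kcal/mol at B3LYP-D3(BJ)/def2-SVP in the gas phase, in electronic energy, between the minima at the two ends of the path.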